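What does the step `C[Si](C)(C)/[C:8]([CH3:3])=[CH:9]/[CH:4]=[CH:5]\C=C\F>>C[Si](C)(C)[C:8](=[CH2:3])/[CH:9]=[CH:4]\[CH2:5]/C=C/F` cost, and what does its transition state look like?

The forecaster's first thought on seeing these structures was that the step would be one cyclic event, with H3 bridging C3 and C5.

Let us read the drawing slowly, since everything else rests on it. In the reactant, H3 sits on the methyl carbon C3, and C3 is joined to C8. C8 also carries the trimethylsilyl group. From C8 the chain runs through C9 and C4 to C5, and C5 carries the fluorovinyl group. Three double bonds alternate along this chain in the reactant. Going across to the product, the H3-C3 bond breaks and the H3-C5 bond forms. C3-C8 rises to a double bond, and so does C9-C4, while C8-C9 and C4-C5 drop to single bonds.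

As drawn, from left to right, this step is a [1,5]-sigmatropic hydrogen shift.

Now back to the forecaster, who had only this drawing to go on. The forecaster reasoned that saturating C5 would cut the conjugated triene into two separate parts. It concluded that the product would lose conjugation and that the step would run somewhat uphill. The forecaster argued that this bias would displace the transition state toward the product side. It concluded that the transition state would be late. The forecaster expected H3 to stand roughly midway between its two carbons. It reasoned that the late character would make H3-C3 slightly longer than H3-C5. The forecaster also reasoned that the uphill bias would add to the intrinsic cost of the hydrogen transfer.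

Now to the calculation. We will take the moving hydrogen, then the carbon chain, and the energy at the end, since that part of your question needs the most setting up.

The optimised reactant starts with an H3-C3 distance of 1.10 Å at the reactant end of the path. The saddle point shows an H3-C3 distance of 1.42 Å at the transition state. The forecast of 1.44 Å for H3-C3 was 0.02 Å too long, which counts as a hit. The forming bond at that same point comes in with an H3-C5 distance of 1.45 Å. The forecast of 1.36 Å for H3-C5 was 0.09 Å too short, which counts as a hit. The path ends with an H3-C5 distance of 1.10 Å at the product end of the path.

Lengths alone leave open how much bonding remains, so we need one more convention: by bond order is meant the Wiberg bond order in the IAO basis, by charge the IAO charge, at B3LYP-D3(BJ)/def2-SVP. The saddle point has an H3-C3 bond order of 0.47 at the transition state and an H3-C5 bond order of 0.44. Along the carbon chain we find a C3-C8 bond order of 1.40 and a C9-C4 bond order of 1.53. The two remaining bonds of the chain show a C8-C9 bond order of 1.37 and a C4-C5 bond order of 1.29.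

Next, set these orders against the two ends of the path. H3-C3 has made 51% of its change in bond order, and H3-C5 has made 47% of its change in bond order. The two forming and breaking bonds have made 49% of their change in bond order on average. The blind forecast that the transition state would be late does not hold: this is a central transition state. H3-C3 and H3-C5 are about equally far along at the transition state. As for the timing, along the path H3-C3 and H3-C5 change together, and along the path the bonds change in one stage.

The charges are worth a look as well, each atom at both points. H3 carries 0.14 e on H3 at the reactant end of the path and 0.14 e on H3 at the transition state. The carbon it leaves has -0.38 e on C3 at the reactant end of the path and -0.33 e on C3 at the transition state. The carbon it reaches has -0.14 e on C5 at the reactant end of the path and -0.20 e on C5 at the transition state.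

That leaves the cost you asked about, and energies need their own convention: unless something else is named, an energy here is a free energy (harmonic, 1 M) at ωB97M-V/def2-TZVP on geometries from B3LYP-D3(BJ)/def2-SVP in the gas phase, and a barrier is counted from the reactant at its lowest located minimum. The step as a whole comes with a reaction energy of 6.6 kcal/mol in free energy (harmonic, 1 M) between the separate, relaxed molecules of the two sides at ωB97M-V/def2-TZVP//B3LYP-D3(BJ)/def2-SVP in the gas phase. The climb comes out as a barrier in free energy (harmonic, 1 M) above the reactant at its lowest located minimum at ωB97M-V/def2-TZVP//B3LYP-D3(BJ)/def2-SVP in the gas phase that comes to 41.0 kcal/mol. The blind forecast of 35.0 kcal/mol for the barrier in free energy (harmonic, 1 M) above the reactant at its lowest located minimum at ωB97M-V/def2-TZVP//B3LYP-D3(BJ)/def2-SVP in the gas phase was 6.0 kcal/mol too low.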